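A: Here is the problem as set. The step is `CC1(C)[C:9](=O)[CH2:4][CH:3]1[N:5](C)C>>CC(C)([C:9](=O)[N:5](C)C)[CH:3]=[CH2:4]`. How high is the barrier, and what is the reaction energy? On the convention: barriers are counted from the reactant as the data set optimised it on its own; unless something else is named they are given in electronic energy, in the gas phase, at B3LYP-D3/TZVP. The saddle point and the energies, at B3LYP-D3/TZVP, come from the RGD1 data set, which assigned the saddle point to this reaction with a trained classifier and reports no path followed from it at a DFT level; ours, on the data set's geometries, are the bond orders and charges, at B3LYP-D3(BJ)/def2-SVP. The data set lists this step in the opposite direction: the side told here as the reactant is the one that it lists as the product, and the barrier told here is counted from the data set's own energies of the saddle point and of that side.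

B: Read the structures for me, please.

A: The reactant `C[N:5](C)[CH:3]1[CH2:4][C:9](=O)C1(C)C` is a four-membered ring ketone. The ring holds the carbonyl carbon C9, the methylene C4, the carbon C3 that bears the dimethylamino nitrogen N5, and a quaternary carbon with two methyl groups. The product `[CH2:4]=[CH:3]C(C)(C)[C:9](=O)[N:5](C)C` is an open chain. In it N5 sits on C9 as an amide nitrogen, and C3 and C4 make a terminal vinyl group on the quaternary carbon.

B: Which bonds change, then?

A: C9-C4 breaks and N5-C3 breaks. N5-C9 forms. C3-C4 rises to a double bond. The reacting atoms C9, C4, C3 and N5 form a ring of four atoms at the transition state.

B: What would one say of the barrier from the drawings alone?

A: The forecaster reasoned that the nitrogen lone pair would reach for the carbonyl carbon while the ring opened. It thought that opening the small ring and making an amide should pull the barrier down. The forecaster argued that a four-centre shape with nitrogen bridging two ring carbons would be awkward, and that the gas phase would give no help to separating charge.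

B: And the position of the nitrogen at the saddle point?

A: The forecaster pictured the nitrogen roughly equidistant between its two carbons, with both bonds stretched. It expected the new bond to the carbonyl carbon to be slightly the longer of the two.

B: Now the energy. How high is the climb?

A: The calculation gives a barrier of 70.2 kcal/mol in electronic energy at B3LYP-D3/TZVP in the gas phase (above the reactant as the data set optimised it on its own). On the barrier: the blind forecast of 38.0 kcal/mol for the barrier in electronic energy at B3LYP-D3/TZVP in the gas phase (above the reactant as the data set optimised it on its own) lies 32.2 kcal/mol under the calculated value.

B: What of the two sides against each other?

A: The calculation gives a -14.0 kcal/mol reaction energy in electronic energy at B3LYP-D3/TZVP in the gas phase (between the molecules of the two sides, each as the data set optimised it on its own). For the way back it gives a reverse barrier of 84.2 kcal/mol in electronic energy at B3LYP-D3/TZVP in the gas phase (above the product as the data set optimised it on its own).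

B: Then the geometry. Where does the nitrogen stand?

A: The saddle point shows 2.43 Å for C9-C4 and 1.56 Å for N5-C3 and 1.70 Å for N5-C9 at the transition state. On the bond that breaks at nitrogen: the forecast of 2.00 Å for N5-C3 is 0.44 Å longer than the calculated value. On the bond that forms at nitrogen: the forecast of 2.10 Å for N5-C9 is 0.40 Å longer than the calculated value.

B: Lengths are one thing. How far has each bond changed?

A: A word on definitions: charges are IAO charges and bond orders are Wiberg bond orders in the IAO basis, at B3LYP-D3(BJ)/def2-SVP on the data set's geometries. On the two bonds that break: C9-C4 has made 62% of its change in bond order at the transition state, and N5-C3 has made 15% of its change in bond order. On the bond that forms: N5-C9 has made 54% of its change in bond order.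

B: So the nitrogen is bound to both carbons there?

A: The calculation gives N5-C3 with a bond order of 0.86 and N5-C9 with a bond order of 0.63. On the two breaking bonds: at the transition state, C9-C4 is further along than N5-C3. On the two bonds at nitrogen: at the transition state, N5-C9 is further along than N5-C3.

B: And the bond that becomes the vinyl double bond?

A: The calculation gives C3-C4 with a bond order of 1.09 at the transition state.

B: With C9-C4 stretched as it is, where does the charge sit?

A: The calculation puts -0.57 e on C4 and 0.37 e on C9. The other two ring atoms carry -0.06 e on N5 and 0.02 e on C3.

B: And the position of the saddle point overall?

A: On average: the three forming and breaking bonds have made 44% of their change in bond order on average, and this is a central transition state.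

Answer: a barrier of 70.2 kcal/mol in electronic energy at B3LYP-D3/TZVP in the gas phase (above the reactant as the data set optimised it on its own); a reaction energy of -14.0 kcal/mol in electronic energy at B3LYP-D3/TZVP in the gas phase (between the molecules of the two sides, each as the data set optimised it on its own).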